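How high is the barrier for `C(C[CH:5]=[CH2:8])C/[CH:1]=[CH:3]/[CH:7]=[CH:4]/C1CC1>>C1C[C@@H:5]2[CH2:8][C@H:4](C3CC3)[CH:7]=[CH:3][C@@H:1]2C1`, and how far does the number differ from one level of theory to another?

Start with the bonds. Two bonds have to be made, C1-C5 and C4-C8, and the drawing shows none that is lost outright. Three drawn double bonds change as well: C1-C3, C7-C4 and C5-C8 each drop to a single bond, and C3-C7 rises to a double bond. In the reactant, a chain of three methylene groups links C1 to C5, and C4 carries the cyclopropyl group. The product as drawn has a six-membered ring fused to a five-membered ring.

The step drawn here, read from left to right, is an intramolecular Diels-Alder reaction.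

The saddle point, cis at its ring fusion, and the minima on both sides were optimised at B3LYP-D3(BJ)/def2-SVP; every other level here is a single point on those geometries. Two questions are open. How high is the barrier at the geometry's own level, and what is the reaction energy? And what does each single point give?

What follows is electronic energy at B3LYP-D3(BJ)/def2-SVP in the gas phase, with each barrier counted from the reactant at its lowest located minimum, wherever nothing else is named. The calculation finds a barrier that comes to 23.3 kcal/mol in electronic energy above the reactant at its lowest located minimum at B3LYP-D3(BJ)/def2-SVP in the gas phase. For the whole step, it has a -31.4 kcal/mol reaction energy in electronic energy between the reactant and the product, each at its lowest located minimum at B3LYP-D3(BJ)/def2-SVP in the gas phase.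

Now the other levels, one at a time. The first single point keeps the basis set of the geometry's level. This single point yields a barrier that comes to 31.0 kcal/mol in electronic energy above the reactant at its lowest located minimum at B3LYP/def2-SVP//B3LYP-D3(BJ)/def2-SVP in the gas phase. The whole step comes with a -25.2 kcal/mol reaction energy in electronic energy between the reactant and the product, each at its lowest located minimum at B3LYP/def2-SVP//B3LYP-D3(BJ)/def2-SVP in the gas phase. In electronic energy in the gas phase, the change from B3LYP-D3(BJ)/def2-SVP to B3LYP/def2-SVP//B3LYP-D3(BJ)/def2-SVP raises the barrier, counted from the reactant at its lowest located minimum, by 7.7 kcal/mol.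

Next comes a change of basis set alone. Here the result is a barrier that comes to 26.2 kcal/mol in electronic energy above the reactant at its lowest located minimum at B3LYP-D3(BJ)/def2-TZVP//B3LYP-D3(BJ)/def2-SVP in the gas phase. For the whole step, this single point has a -25.4 kcal/mol reaction energy in electronic energy between the reactant and the product, each at its lowest located minimum at B3LYP-D3(BJ)/def2-TZVP//B3LYP-D3(BJ)/def2-SVP in the gas phase. In electronic energy in the gas phase, the change from B3LYP-D3(BJ)/def2-SVP to B3LYP-D3(BJ)/def2-TZVP//B3LYP-D3(BJ)/def2-SVP raises the barrier, counted from the reactant at its lowest located minimum, by 2.9 kcal/mol.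

The remaining two single points use another functional, each with its own basis set. The first of them returns a barrier that comes to 24.9 kcal/mol in electronic energy above the reactant at its lowest located minimum at M06-2X/6-31G(d)//B3LYP-D3(BJ)/def2-SVP in the gas phase. For the whole step it reports a -37.9 kcal/mol reaction energy in electronic energy between the reactant and the product, each at its lowest located minimum at M06-2X/6-31G(d)//B3LYP-D3(BJ)/def2-SVP in the gas phase. In electronic energy in the gas phase, the change from B3LYP-D3(BJ)/def2-SVP to M06-2X/6-31G(d)//B3LYP-D3(BJ)/def2-SVP raises the barrier, counted from the reactant at its lowest located minimum, by 1.6 kcal/mol.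

The result of the last single point for the climb is a barrier that comes to 27.6 kcal/mol in electronic energy above the reactant at its lowest located minimum at M06-2X/def2-TZVP//B3LYP-D3(BJ)/def2-SVP in the gas phase. The whole step carries a -32.1 kcal/mol reaction energy in electronic energy between the reactant and the product, each at its lowest located minimum at M06-2X/def2-TZVP//B3LYP-D3(BJ)/def2-SVP in the gas phase. In electronic energy in the gas phase, the change from B3LYP-D3(BJ)/def2-SVP to M06-2X/def2-TZVP//B3LYP-D3(BJ)/def2-SVP raises the barrier, counted from the reactant at its lowest located minimum, by 4.3 kcal/mol.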